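What can anyone know of this step who holds only the structures and no calculation? A forecaster could see the drawing and the bonds that change, and it could see no energy, no length and no charge. The reaction as drawn runs `O=c1o[cH:9][cH:2][c:3](C(F)(F)F)[cH:8]1.CS[C:5]#[CH:7]>>CS[C:5]1=[CH:7][C@H:8]2C(=O)O[C@@H:9]1[CH:2]=[C:3]2C(F)(F)F`. The step drawn here, read from left to right, is a Diels-Alder reaction of a 2-pyrone with an alkyne. Partner A is `O=c1[cH:8][c:3](C(F)(F)F)[cH:2][cH:9]o1`, which bears C2, C3, C8 and C9, and partner B is `[CH:7]#[C:5]SC`, which bears C5 and C7.

What does the drawing itself settle? In partner A, C9 carries the ring oxygen and C8 is bonded to the carbonyl carbon, while C2 and C3 lie between them and the trifluoromethyl group stands on C3. In partner B, C5 carries the methylthio group and C7 carries a hydrogen. Two bonds form, C8-C7 and C9-C5, and the carbonyl carbon and the ring oxygen end up as a bridge between C8 and C9. C3-C2 rises to a double bond, C8-C3 and C2-C9 drop to single bonds, and C7 and C5 are joined by a double bond in the product. What the drawing leaves open is how the two new bonds share the work, how high the climb is and how much of the change has happened at the saddle point.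

From these structures one would expect a diene made electron-poor by the lactone and the trifluoromethyl group. The forecaster reasoned that the methylthio group would donate its lone pair into the triple bond and that C7 would be the more nucleophilic end. It expected C8-C7 to be the more developed bond at the transition state and C9-C5 to stand distinctly longer. The forecaster thought the sulfur would hold the positive charge developing on C5. A mismatch of polarity between C9 and C5 should keep the difference moderate. An alkyne was thought to be a poorer partner than an alkene because its triple bond would have to bend. The forecaster argued that the pyrone would also give up some delocalization, and that the trifluoromethyl group and the thio donor would help. The forecaster reasoned from these costs to one figure for the barrier and to one length for each new bond. It expected those lengths to place the transition state midway between reactants and product, neither early nor late.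

Before any height matters, does a single saddle point carry the whole step? The path runs in one stage, and the saddle point has a single imaginary frequency of 470i cm-1. How long are the new bonds there? The optimised structure has C8-C7 at 2.18 Å at the transition state. The forecast of 2.15 Å for C8-C7 was 0.03 Å too short, which counts as a hit. Turning to the bond at C9, the same structure has C9-C5 at 2.31 Å, and the forecast of 2.45 Å for C9-C5 was 0.14 Å too long, which counts as a hit. How does the imaginary mode divide its stretching? Of the stretching of the two forming bonds in the imaginary mode, C8-C7 makes up 50%, and of the stretching of the two forming bonds in the imaginary mode, C9-C5 makes up 50%. How short do these bonds become? The path closes with C8-C7 at 1.53 Å at the product end of the path and C9-C5 at 1.53 Å.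

Now the height of the climb, the thing no structure shows by itself. Energies are given in electronic energy at ωB97X-D/def2-SVP//B3LYP-D3(BJ)/def2-SVP in the gas phase, unless something else is named, and a barrier is counted from the complex of the two partners. The calculation gives a barrier of 26.1 kcal/mol in electronic energy above the complex of the two partners at ωB97X-D/def2-SVP//B3LYP-D3(BJ)/def2-SVP in the gas phase. The blind forecast of 22.0 kcal/mol for the barrier in electronic energy above the complex of the two partners at ωB97X-D/def2-SVP//B3LYP-D3(BJ)/def2-SVP in the gas phase was 4.1 kcal/mol too low. And what does the whole step yield in energy? Here the calculation places a -40.9 kcal/mol reaction energy in electronic energy between the minima at the two ends of the path at ωB97X-D/def2-SVP//B3LYP-D3(BJ)/def2-SVP in the gas phase.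

What can be said of the frontier orbitals of the two partners? The gap from the HOMO of partner A to the LUMO of partner B at B3LYP-D3(BJ)/def2-SVP, 7.1 eV, is larger than the gap from the HOMO of partner B to the LUMO of partner A at B3LYP-D3(BJ)/def2-SVP, 3.7 eV.

For what remains, charges are IAO charges and bond orders are Wiberg bond orders in the IAO basis, at B3LYP-D3(BJ)/def2-SVP. What net charge does each partner carry at the transition state? Partner A has a net charge of 0.01 e on partner A at the transition state, and partner B has a net charge of -0.01 e on partner B at the transition state. What has happened inside partner A by then? The ring bonds stand at a C3-C2 bond order of 1.40 at the transition state, a C8-C3 bond order of 1.36 and a C2-C9 bond order of 1.40. And the alkyne? At the same point its unit shows a C7-C5 bond order of 2.37. How far have the new bonds come? The saddle point carries a C8-C7 bond order of 0.35 and a C9-C5 bond order of 0.29. C8-C7 has made 35% of its change in bond order, and C9-C5 has made 30% of its change in bond order. The two forming bonds have made 32% of their change in bond order on average, and the two bonds show a synchronicity of 0.91 at the transition state. As to the position of the transition state on the path, the blind forecast that the transition state would be central does not hold: the transition state is early.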